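The forecaster had the drawn structures, the list of bonds that change, and the method; it had no geometry and no energy of the saddle point. The starting material is `C[C:4](=[O:8])N/[N:6]=[CH:3]\N`, an open chain in which an acetyl group hangs on one nitrogen of a hydrazine unit and the other nitrogen, N6, is doubly bonded to C3, a carbon that also carries an amino group. The product is `CC12NN1C(N)O2`, a bicycle. With the labels in place the step reads `C[C:4](N/[N:6]=[CH:3]\N)=[O:8]>>C[C:4]12N[N:6]1[CH:3](N)[O:8]2`.

Two new bonds are needed. C4-N6 forms, and C4 and N6 are already joined through the hydrazide nitrogen, so a ring of three atoms closes. C3-O8 forms, and this closes a ring of four atoms made of C4, N6, C3 and O8. In the drawings C4-O8 drops to a single bond, and C3-N6 drops to a single bond. The three-membered and four-membered rings share the C4-N6 edge.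

From these drawings the forecaster reasoned that the carbonyl group and the carbon-nitrogen double bond add to each other in one uneven event. It reasoned that such a four-centre addition is electronically disfavoured and that two small fused rings would place the product high above the open chain. The forecaster concluded that the transition state should therefore look like the bicycle. On the two new bonds, the forecaster argued that N6, with its lone pair and the amino group feeding in through C3, would be the attacking end and C4 the end that is attacked. It expected the bond between those two atoms to be close to a normal single bond at the saddle point. The forecaster thought that O8 would be a weak nucleophile and that C3 would be a reluctant target because of its amino group. The second bond was therefore expected to be still stretched. The forecaster reasoned that the lost conjugation of the amide and amidine parts, the small rings and the disfavoured addition should all push up the cost of the step.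

Now the calculation, beginning with the geometry. The reacting atoms form a ring of four atoms at the saddle point, and the calculation gives C4-N6 at 1.50 Å and C3-O8 at 2.11 Å at the transition state. For scale, the finished bicycle has a C4-N6 distance of 1.45 Å at the product end of the path and a C3-O8 distance of 1.49 Å.

How far has each bond come? A word on definitions: bond orders are Wiberg bond orders in the IAO basis and charges are IAO charges, at B3LYP-D3(BJ)/def2-SVP. By that yardstick, C4-N6 has made 83% of its change in bond order at the transition state, while C3-O8 has made 32% of its change in bond order. The calculation also finds that the two forming bonds have made 57% of their change in bond order on average. As for the course of events, along the path the bonds change in one stage, and along the path C3-O8 lags behind C4-N6. The two old double bonds stand at a C4-O8 bond order of 1.25 at the transition state and a C3-N6 bond order of 1.14. The charges at the oxygen end are worth a look: the calculation puts -0.50 e on O8 at the reactant end of the path and -0.63 e on O8 at the transition state. Its partner carbon carries 0.12 e on C3 at the reactant end of the path and 0.26 e on C3 at the transition state.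

What does the step cost? On conventions, energies are given in electronic energy at ωB97M-V/def2-TZVP//B3LYP-D3(BJ)/def2-SVP in the gas phase, unless something else is named, and a barrier is counted from the minimum at the reactant end of the path. The calculation gives a barrier of 62.2 kcal/mol in electronic energy above the minimum at the reactant end of the path at ωB97M-V/def2-TZVP//B3LYP-D3(BJ)/def2-SVP in the gas phase. For the bicycle itself it gives a reaction energy of 46.1 kcal/mol in electronic energy between the minima at the two ends of the path at ωB97M-V/def2-TZVP//B3LYP-D3(BJ)/def2-SVP in the gas phase.

That leaves the guesses, one at a time. On the energy, the blind forecast of 60.0 kcal/mol for the barrier in electronic energy above the minimum at the reactant end of the path at ωB97M-V/def2-TZVP//B3LYP-D3(BJ)/def2-SVP in the gas phase came out 2.2 kcal/mol too low. On the bond that closes the three-membered ring, the blind forecast of 1.70 Å for C4-N6 at the transition state came out 0.20 Å too long. On the bond that closes the four-membered ring, the forecast of 2.00 Å for C3-O8 came out 0.11 Å too short, which counts as a hit. On where the saddle point sits along the path, the blind forecast that the transition state would be late does not hold: this is a central transition state.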